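Look at the board with me: `[H]/N=[CH:5]/[NH:1][N:3](C)[NH2:9]>>[H]/[N:1]=[N:3]/C.[H]/N=[CH:5]/[NH2:9]` is the first reaction, and `C=C[C:10](=O)[CH2:2][CH:4](C)N>>C[C:4](N)=[CH2:2].C=C[CH:10]=O` is the second reaction. The labels mark the atoms that take part, and with them you can read a good deal off each drawing by eye, atom by atom, with no computer at hand.

What goes into the first reaction? What goes in is `[H]/N=[CH:5]/[NH:1][N:3](C)[NH2:9]`, and you can walk along it from the left. An unlabelled nitrogen carries a hydrogen and stands at the end of a double bond to C5. C5 carries a hydrogen of its own and a single bond to N1. N1 also carries a hydrogen and is bonded to N3. N3 has no hydrogen; it carries a methyl group and N9, and N9 is the nitrogen of an amino group at the end of the chain. You are looking at three nitrogens in a row, N1, N3 and N9, with N3 in the middle.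

Which bonds change? N3-N9 breaks, and the amino group parts from N3. N1-C5 breaks as well, and the carbon end of the molecule parts from the nitrogen chain. N9-C5 forms, and the amino group now sits on C5. N3-N1 rises to a double bond. Count the atoms involved and you have N1, N3, N9 and C5, and these four form a ring at the transition state.

At the end you find `[H]/[N:1]=[N:3]/C` and `[H]/N=[CH:5]/[NH2:9]`. In the one, N1 and N3 stand joined by a double bond, with the methyl group on N3 and a hydrogen on N1. In the other, C5 keeps its imine nitrogen and holds N9 in the place of N1. Now check the hydrogens in the drawing: each one stays on the atom that carried it at the start.

The level is ωB97M-V/def2-TZVP on geometries from B3LYP-D3(BJ)/def2-SVP in the gas phase throughout; each barrier is counted from the minimum at the reactant end of the path. A frequency calculation at B3LYP-D3(BJ)/def2-SVP gives the zero-point and thermal terms; the temperature is 298.15 K. The barrier of the first reaction, kind by kind, in kcal/mol: 59.5 (electronic energy), 57.8 (with zero-point energy), 57.3 (enthalpy), 58.7 (free energy, harmonic, 1 atm), 58.5 (free energy, low modes after Grimme, 1 M).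

The second reaction starts from `C=C[C:10](=O)[CH2:2][CH:4](C)N`, and again you can read it from the left. A vinyl group sits on C10, the carbonyl carbon of a ketone. C10 is bonded to C2, a methylene carbon, and C2 is bonded to C4. C4 carries a methyl group, an amino group and the hydrogen H4.

Now the changes. C2-C10 breaks, and the vinyl ketone end parts from the carbon chain. C4-H4 breaks, and H4 crosses over. C10-H4 forms, and the carbonyl carbon now holds H4 in the place of C2. C4-C2 rises to a double bond. The atoms C10, C2, C4 and H4 form a ring of four atoms at the transition state.

At the end you find `C[C:4](N)=[CH2:2]` and `C=C[CH:10]=O`. In the one, C4 still holds its methyl group and its amino group, and C2 is now the methylene end of a double bond. In the other, C10 is the carbon of an aldehyde, with the vinyl group and the oxygen where they stood at the start.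

The second reaction's barrier in kcal/mol: electronic energy 60.2; with zero-point energy 56.8; enthalpy 56.3; free energy (harmonic, 1 atm) 58.3; free energy (low modes after Grimme, 1 M) 57.6.

Moving the standard state from 1 atm to 1 M leaves both free-energy barriers as they are: in each reaction one species goes in and one saddle point comes out. The low modes' treatment after Grimme moves the first reaction's barrier by -0.2 and the second's by -0.7 kcal/mol in the last step, apart from the standard state.

Now put the two drawings next to each other and read them once more. In each, two bonds break and one bond forms, and a single bond inside the chain rises to a double bond. In each, the reacting atoms form a ring of four atoms at the transition state. Each molecule carries a methyl group and an amino group. The atoms in the ring are another matter: the first reaction has three nitrogens and a carbon there, the second reaction three carbons and a hydrogen. What crosses the ring is an amino group in the first reaction and a lone hydrogen atom in the second reaction. The second reaction also brings a carbonyl oxygen and a vinyl group, and the two drawings part in much else besides.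

Lay the two side by side once more: one or more of the bonds that form or break in the second reaction end at a hydrogen atom, in the first reaction none does; both start from one molecule and end as more than one; the two are paired because their electronic barriers lie within 5.0 kcal/mol, their heavy atoms within three, they share no molecule and are not of one class. The two barriers lie within 1.0 kcal/mol of each other at both ends of the series, in electronic energy and in free energy (low modes after Grimme, 1 M). Step by step, the first reaction's barrier less the second's changes by +1.7 with zero-point energy, by 0.0 on the way to enthalpy, by -0.6 on the way to free energy and by +0.5 kcal/mol in the last step: together +1.6 kcal/mol, from -0.7 kcal/mol in electronic energy to +0.9 kcal/mol in free energy (low modes after Grimme, 1 M); a plus raises the first reaction's barrier against the second's. No other step moves the gap as far as zero-point energy does; in 81 of every 100 pairs of this kind (a hydrogen at the changing bonds in one reaction alone; both from one molecule to more than one) chosen as this one is, computed alike, in which one step leads at all, the same step leads; the parts of zero-point energy and of the step to free energy have opposite signs. With zero-point energy the second reaction's barrier changes by -3.4 and the first reaction's by -1.7 kcal/mol: the lower step is the second reaction's.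

C4-H4 sits on the carbon that carries the methyl group and the amino group in the second reaction, right next to the methylene carbon C2.

Before anything changes the first reaction has eight bonds to hydrogen as drawn, the second eleven. The first reaction has eight modes above 2,500 cm-1 in the reactant and eight at the saddle point; the second has eleven and ten; in both the first count equals the number of bonds to hydrogen atoms; C4-H4, the one bond to hydrogen that breaks in the second reaction, stands beside one such mode that is missing at its saddle point; the first reaction has no bond to hydrogen that breaks and keeps every such mode. The modes above 2,500 cm-1 move the first reaction's barrier by -0.4 and the second's by -4.0 kcal/mol: the second reaction's part is the lower; all other modes together move the first's by -1.3 and the second's by +0.6 kcal/mol. The zero-point step is the lower where a hydrogen is among the atoms whose bonds form or break, as in 82 of 100 pairs of this kind; here every pair of the kind is counted, whichever step leads, and only the two zero-point steps are compared. In the second reaction one stretch of a bond to hydrogen, a mode above 2,500 cm-1, is there in the reactant and not at the saddle point: that of the bond that breaks; its zero-point energy comes off the barrier; of the gap of 3.6 kcal/mol that the modes above 2,500 cm-1 put between the two zero-point steps, all other modes together close 1.9 kcal/mol again.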